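I start with what sits on the reacting atoms in `C(c1sc(cc1)[CH:8]=[O:3])#Cc1ccccc1.[N:1]1(CCC[C@H]1C([OH:4])=O)/[CH:5]=[CH:10]/C>>c1c(C#Cc2ccc(s2)[C@@H:8]([C@@H:10](/[CH:5]=[N+:1]2/[C@H](C(=O)[O-:4])CCC2)C)[OH:3])cccc1`. C8 is the aldehyde carbon. It carries O3 and a thiophene ring, and the far side of that ring bears the phenylethynyl group. C10 carries a methyl group and is double-bonded to C5. C5 is bonded to N1, the nitrogen of a five-membered ring. The ring carbon next to N1 carries the carboxylic acid, and its oxygen O4 bears H4.

Now the bonds. C8-C10 forms. H4-O4 breaks and O3-H4 forms. C5-C10 turns into a single bond, N1-C5 turns into a double bond, and O3-C8 falls to a single bond. The product has a positive charge on N1 and a negative charge on O4.

As drawn, the step is an addition of a proline enamine to an aldehyde.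

I take the forecaster's reasoning next. The forecaster expected the nitrogen lone pair to push electron density through C5 onto C10. It reasoned that the acid would activate the carbonyl. The forecaster thought the thienyl ring would make this carbonyl somewhat less electrophilic than a simple aliphatic one. The forecaster reasoned that attraction between the two partners would offset the intrinsic barrier. It expected the saddle point to lie above the separate molecules.

For the overall energy, the forecaster reasoned that trading a carbonyl pi bond for a carbon-carbon sigma bond would be favourable. It expected the lost enamine and aldehyde conjugation to count against that. Charge separation should be costly in the gas phase, but the forecaster thought close contact between carboxylate and iminium would rescue the product. It expected the product side to lie below the separated reactants.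

Now I need an energy. Barriers count from the separated molecules, in gas-phase electronic energy, where nothing else is named. The neural network potential OrbMol v2 gave both energies and geometries.

I commit to the main figure. The saddle point carries a 5.2 kcal/mol barrier above the isolated molecules, in electronic energy. The blind guess of 3.0 kcal/mol for the barrier in electronic energy above the isolated molecules was 2.2 kcal/mol too low. One starting conformer lies behind the barrier.

Next comes the kind of energy. The treatment of low modes after Grimme gives each vibration an entropy between that of a harmonic oscillator and that of a free rotor, closer to the rotor the softer the vibration, while zero-point energy and enthalpy stay harmonic. The saddle point now carries a 20.3 kcal/mol barrier above the separated molecules, in free energy (298 K, 1 atm, Grimme's treatment of low modes). The barrier measured from the separate molecules grows by 15.1 kcal/mol when free energy takes the place of electronic energy.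

Then I ask where the count begins. The two partners also offer a second zero. Counting from the complex of the two partners instead of the isolated molecules puts 9.6 kcal/mol on the electronic barrier. Counted that way, the saddle point carries a 14.8 kcal/mol barrier above the complex of the two partners, in electronic energy. The free-energy figure on that count is a 15.9 kcal/mol barrier above the two partners' complex, in free energy.

Last, the product. This step has a reaction energy that comes to 2.3 kcal/mol between the path's two minima (from the complex, not from the separated molecules), in electronic energy. It also has a reaction energy that comes to -7.3 kcal/mol between the isolated, relaxed molecules of both sides, in electronic energy. The blind guess of -6.0 kcal/mol for the reaction energy in electronic energy between the separate, relaxed molecules of the two sides came out 1.3 kcal/mol too high. The potential was built to copy ωB97M-V with def2-TZVPD. To agree with DFT on like steps, the energy of the saddle point was lowered by three tenths of a kcal/mol. Electronic energies contain no zero-point energy, and a hydrogen moves in this step.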